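On the left stands `C[C:2](=[O:3])[C@@H:8](C1OCCO1)[SiH3:7]`, a methyl ketone: the carbonyl carbon C2 bears a methyl group and the oxygen O3, and its neighbour C8 bears one hydrogen, the silyl group with Si7 at its centre, and a dioxolane ring. On the right stands `C/[C:2]([O:3][SiH3:7])=[CH:8]\C1OCCO1`, a silyl enol ether. As drawn, from left to right, this step is a 1,3-shift of a silyl group from carbon to oxygen. The dioxolane ring has five atoms, two oxygens, two methylene carbons and the carbon between the oxygens, and it is attached through the carbon between the oxygens. In the ketone, C8 holds four different groups and is drawn as a stereocentre with a defined configuration. Si7 passes from C8 to O3. The new bond on the product side is Si7-O3, and the bond that is gone is Si7-C8. C2-O3, the double bond of the carbonyl group, drops to a single bond, and C8-C2 rises to a double bond. In the silyl enol ether, O3 stands between C2 and Si7, and C2 and C8 are the two alkene carbons: C2 bears the methyl group and O3, and C8 bears one hydrogen and the ring. Both levels are run on one set of geometries, from B3LYP-D3(BJ)/def2-SVP; the energies are electronic, in the gas phase; by reaction energy is meant the difference between the reactant and the product, each at its lowest located minimum. This step's reaction energy reads -8.9 kcal/mol at M06-2X/def2-TZVP and -5.4 kcal/mol at ωB97M-V/def2-TZVP; that is a shift of +3.5 kcal/mol. For this class (203 counted steps), the median shift is +2.9 kcal/mol, with eight of ten between +2.5 kcal/mol and +3.4 kcal/mol; this step is among those counted and lies over that span. With a further step of this class in hand, the class's rule gives that step's reaction energy at ωB97M-V/def2-TZVP as the one at M06-2X/def2-TZVP plus 2.9 kcal/mol, allowing 0.5 kcal/mol, as far as that span reaches from the median; such a margin covers the move from one level to the other and says nothing of the error left at the second. Worked on this step, -8.9 kcal/mol plus 2.9 kcal/mol makes -6.0 kcal/mol, against -5.4 kcal/mol at ωB97M-V/def2-TZVP; the difference, 0.6 kcal/mol, is outside the margin.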